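Look first at what sits on the reacting atoms. In the azide `[N-:1]=[N+:8]=[N:9]c1cccc(Cl)c1`, N9 carries the meta-chlorophenyl ring and N8 stands between N9 and N1. In the alkyne `[CH:5]#[C:7]c1ccco1`, C7 carries the furan ring and C5 carries a hydrogen. Here is the step as drawn: `Clc1cccc([N:9]=[N+:8]=[N-:1])c1.c1coc([C:7]#[CH:5])c1>>Clc1cccc(-[n:9]2[n:8][n:1][cH:5][c:7]2-c2ccco2)c1`. The step drawn here, read from left to right, is a 1,3-dipolar cycloaddition of an azide to an alkyne. What do you have to make? The new bonds are N9-C7 and N1-C5. The product holds a five-membered ring of three nitrogens and two carbons. Its two outer rings stand on neighbouring ring atoms.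

How high should the barrier be? The forecaster reasoned that the chlorinated ring would pull on the azide and the furan ring would push on the alkyne. That push and pull should narrow the frontier gap. The forecaster expected terminal alkynes to stay weak partners for azides. It reasoned that the energy needed to bend the azide and the alkyne would dominate the barrier. The adjacent rings should raise it a little further. And the reaction energy? The forecaster reasoned that two new sigma bonds and an aromatic ring would make the step strongly exothermic. Twisting of the adjacent rings should give back part of the conjugation gained.

Now to the calculation. What follows is electronic energy at ωB97M-V/def2-TZVP on geometries from B3LYP-D3(BJ)/def2-SVP in the gas phase, with each barrier counted from the separated molecules, wherever nothing else is named. For this saddle point you get an 18.4 kcal/mol barrier above the separated molecules, in electronic energy at ωB97M-V/def2-TZVP//B3LYP-D3(BJ)/def2-SVP in the gas phase. The blind forecast of 24.0 kcal/mol for the barrier in electronic energy above the separated molecules at ωB97M-V/def2-TZVP//B3LYP-D3(BJ)/def2-SVP in the gas phase lies 5.6 kcal/mol over the calculated value.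

But which barrier do you mean? With zero-point energy in the count, you reach an 18.8 kcal/mol barrier above the separated molecules, in electronic energy with zero-point energy at ωB97M-V/def2-TZVP//B3LYP-D3(BJ)/def2-SVP in the gas phase. Enthalpy brings an 18.6 kcal/mol barrier above the separated molecules, in enthalpy at ωB97M-V/def2-TZVP//B3LYP-D3(BJ)/def2-SVP in the gas phase. Free energy comes next, and there you find a 31.1 kcal/mol barrier above the separated molecules, in free energy (harmonic, 1 atm) at ωB97M-V/def2-TZVP//B3LYP-D3(BJ)/def2-SVP in the gas phase. The treatment of low modes after Grimme gives each vibration an entropy between that of a harmonic oscillator and that of a free rotor, closer to the rotor the softer the vibration, while zero-point energy and enthalpy stay harmonic. Under that treatment you find a 32.6 kcal/mol barrier above the separated molecules, in free energy (low modes after Grimme, 1 atm) at ωB97M-V/def2-TZVP//B3LYP-D3(BJ)/def2-SVP in the gas phase. What about the standard state? The harmonic treatment offers a 29.2 kcal/mol barrier above the separated molecules, in free energy (harmonic, 1 M) at ωB97M-V/def2-TZVP//B3LYP-D3(BJ)/def2-SVP in the gas phase. The low-mode treatment offers a 30.7 kcal/mol barrier above the separated molecules, in free energy (low modes after Grimme, 1 M) at ωB97M-V/def2-TZVP//B3LYP-D3(BJ)/def2-SVP in the gas phase.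

Now keep the geometries and change the level. The barrier in electronic energy above the separated molecules in the gas phase, always with the saddle point and the minima on both sides as optimised at B3LYP-D3(BJ)/def2-SVP, comes to 11.7 kcal/mol at B3LYP-D3(BJ)/def2-SVP, 18.3 kcal/mol at B3LYP/6-31G(d), 21.3 kcal/mol at M06-2X/def2-TZVP, 17.5 kcal/mol at ωB97X-D/6-311+G(d,p) and 18.4 kcal/mol at ωB97M-V/def2-TZVP. How does each compare with the level of the geometry? Set against B3LYP-D3(BJ)/def2-SVP, B3LYP/6-31G(d)//B3LYP-D3(BJ)/def2-SVP raises the barrier, counted from the separated molecules, by 6.6 kcal/mol; both barriers are in electronic energy in the gas phase. Set against B3LYP-D3(BJ)/def2-SVP, M06-2X/def2-TZVP//B3LYP-D3(BJ)/def2-SVP raises the barrier, counted from the separated molecules, by 9.6 kcal/mol; both barriers are in electronic energy in the gas phase. Set against B3LYP-D3(BJ)/def2-SVP, ωB97X-D/6-311+G(d,p)//B3LYP-D3(BJ)/def2-SVP raises the barrier, counted from the separated molecules, by 5.8 kcal/mol; both barriers are in electronic energy in the gas phase.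

Last come the continuum solvents. At B3LYP-D3(BJ)/def2-SVP, in electronic energy, a conductor-like polarizable continuum model of acetonitrile in place of the gas phase raises the barrier, counted from the separated molecules, by 2.1 kcal/mol. At B3LYP-D3(BJ)/def2-SVP, in electronic energy, the SMD (solvation model based on density) continuum model of acetonitrile in place of the gas phase moves the barrier, counted from the separated molecules, by 1.0 kcal/mol: the two values count as about the same. At B3LYP-D3(BJ)/def2-SVP, in electronic energy, a conductor-like polarizable continuum model of toluene in place of the gas phase raises the barrier, counted from the separated molecules, by 1.2 kcal/mol. At B3LYP-D3(BJ)/def2-SVP, in electronic energy, the SMD (solvation model based on density) continuum model of toluene in place of the gas phase moves the barrier, counted from the separated molecules, by 0.1 kcal/mol: the two values count as about the same.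

Where does the step lead? The step has a reaction energy that comes to -71.0 kcal/mol between the separate, relaxed molecules of the two sides, in electronic energy at ωB97M-V/def2-TZVP//B3LYP-D3(BJ)/def2-SVP in the gas phase. The blind forecast of -56.0 kcal/mol for the reaction energy in electronic energy between the separate, relaxed molecules of the two sides at ωB97M-V/def2-TZVP//B3LYP-D3(BJ)/def2-SVP in the gas phase lies 15.0 kcal/mol over the calculated value. The path has a reaction energy that comes to -63.9 kcal/mol between the minima at the two ends of the path, in electronic energy at ωB97M-V/def2-TZVP//B3LYP-D3(BJ)/def2-SVP in the gas phase. The same path also has a reaction energy that comes to -60.7 kcal/mol between the minima at the two ends of the path, in electronic energy at B3LYP-D3(BJ)/def2-SVP in the gas phase.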